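`[H]/N=[CH:9]/[NH:3]C(C)=O`

In the reactant, C9 is the carbon of a formamidine unit and carries three groups as drawn: the hydrogen H9, a terminal imine nitrogen joined to it by a double bond, and the amide nitrogen N3. N3 carries the hydrogen H3 and an acetyl group, whose carbonyl carbon is bonded directly to it, so the reactant is an acetyl-substituted formamidine. The step as drawn is `[H]/N=[CH:9]/[NH:3]C(C)=O>>CC(=O)[N:3]=[C:9]=N.[H][H]`. The steps of its class are taken from two public data sets and computed anew: those in which the same pattern of bonds between the same elements forms, breaks and changes in order.

The two hydrogens that leave sit on neighbouring atoms, H9 on C9 and H3 on N3, and C9 and N3 are joined by a single bond in the reactant. The imine nitrogen bears its own hydrogen, which remains on it, and its double bond to C9 is drawn on both sides of the reaction. The acetyl group, with its methyl group and carbonyl oxygen, stands on no list of changing bonds. Two bonds break in this step, C9-H9 and N3-H3, and one forms, H3-H9, between the two departing hydrogens. One molecule enters and two leave, with no further partner drawn. At the saddle point the reacting atoms H9, C9, N3 and H3 form a ring of four atoms. The products are dihydrogen and an acetyl-substituted carbodiimide, in which N3-C9 rises to a double bond. C9 now bears no hydrogen and stands between two double bonds to nitrogen, while N3 bears no hydrogen and keeps the acetyl group.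

Electronic energies in the gas phase, barriers from the minimum at the reactant end of the path; both levels on geometries from B3LYP-D3(BJ)/def2-SVP. At M06-2X/def2-TZVP this step's barrier is 93.4 kcal/mol, at ωB97M-V/def2-TZVP 92.6 kcal/mol: a move by -0.8 kcal/mol. In its class, 52 steps computed alike, the same change comes to -1.1 kcal/mol in the median and to between -1.6 kcal/mol and -0.6 kcal/mol in eight of ten: this step lies inside that span. What to allow for on a next step of this class computed alike: 0.5 kcal/mol around the barrier at M06-2X/def2-TZVP with the class's median added, as in eight of ten or more of these steps. This step's own sum, 92.3 kcal/mol, misses its barrier at ωB97M-V/def2-TZVP by 0.3 kcal/mol: within the allowance; without the median added the miss is 0.8 kcal/mol; this step is one of the 52 steps counted.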